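`c1cc(OC(C)(C)[C:1](=[O:6])[N:5]2[CH2:2][CH2:8][N:4]([CH2:7][CH2:9]2)[CH2:3]c2c(C)nc(C)c(n2)C)ccc1Cl`

Both ends of this step carry the same bonds: the amide stays on N5 through C1, the pyrazine ring stays on N4 through C3, and the chlorophenoxy arm stays on the quaternary carbon beside C1. The molecule is `c1cc(OC(C)(C)[C:1](=[O:6])[N:5]2[CH2:2][CH2:8][N:4]([CH2:7][CH2:9]2)[CH2:3]c2c(C)nc(C)c(n2)C)ccc1Cl`. The origin of both energies and geometries is OrbMol v2 (a neural network potential). The moving part is the ring that holds N4 and N5: the path C8-C2-N5-C9-C7-N4 runs around it, while the groups on the two nitrogens ride along. What happens here is a piperazine ring leaving its chair. The chair is the one in which C3 on N4 is equatorial.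

The forecast began from the two unlike nitrogens in the ring, reading N4 as a pyramidal amine carrying the bulky pyrazinylmethyl group and N5 as an amide nitrogen held nearly planar by sharing its lone pair with C1 and O6. A saturated carbocycle served as the baseline for both the barrier and the end point. The forecaster reasoned that shorter carbon–nitrogen bonds tightened eclipsing while fewer hydrogens on nitrogen eased it at N4, and that the flattened N5 gave a head start on the necessary torsions yet stiffened the passage by restricting twisting around C2 and C9, leaving these adjustments roughly to cancel. The crowded quaternary carbon beside C1 was taken to press the acyl group against C2 and C9 in the chair, a pressure the twist-boat could partly relieve, giving the end point a little stabilisation while the amide plane stayed largely intact. C3 was expected to pass from its equatorial place to a pseudo-equatorial one at little cost, and pyramidal adjustment at N4 was expected to ease the passage. The forecast therefore stayed near the carbocycle's values for both the barrier and the end point.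

The ring sets out as a chair and ends as a twist-boat. How far does the ring pucker along this path? The ring's puckering amplitude is 0.57 Å in the chair, 0.63 Å in the transition state and 0.76 Å in the twist-boat. The potential was fitted to ωB97M-V with def2-TZVPD. What happens at the amine nitrogen during the passage? The sum of the three bond angles at N4 reads 334° at the saddle point, against about 335° in the chair and about 335° in the twist-boat. How does the amide at N5 stand at the top of the path? At the transition state the departure from flat about N5-C1 comes to about 5°. What does the climb cost? Counting starts at the first minimum, in gas-phase electronic energy, except where stated. The path passes over a saddle point 7.0 kcal/mol above the start in electronic energy. The path began from one starting conformer. The same passage carries a barrier of 7.8 kcal/mol in free energy at 298 K, low modes after Grimme. Set against the forecast, the guess for the barrier in electronic energy, 10.3 kcal/mol, came out 3.3 kcal/mol too high. The second minimum sits 3.9 kcal/mol above the first in electronic energy. In free energy at 298 K the end lies at 4.8 kcal/mol against the start. The guess for end minus start in electronic energy, 5.2 kcal/mol, lay 1.3 kcal/mol too high. The twist-boat is held by a barrier of 3.1 kcal/mol in electronic energy for the way back. The step ends short of the opposite chair, which was not computed.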